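On seeing the two structures, the forecaster reasoned that this pairing would be a reluctant one. The step as drawn is `COC(=O)[c:3]1o[cH:4][cH:6][cH:5]1.COC(=O)OC[CH:8]=[O:9]>>COC(=O)OC[C@@H:8]1[C@:3]2(C(=O)OC)O[C@@H:4]([CH:6]=[CH:5]2)[O:9]1`.

The step drawn here, read from left to right, is a hetero-Diels-Alder reaction of a diene with a heterodienophile. Partner A is `COC(=O)[c:3]1[cH:5][cH:6][cH:4]o1`, which bears C3, C4, C5 and C6, and partner B is `COC(=O)OC[CH:8]=[O:9]`, which bears C8 and O9.

What must change? C3, the ring carbon that bears the ester group, bonds to the aldehyde carbon C8. C4, the other ring carbon next to the ring oxygen, bonds to the carbonyl oxygen O9. Two bonds form, C3-C8 and C4-O9. C8-O9 drops to a single bond, C3-C5 and C6-C4 drop to single bonds, and C5-C6 rises to a double bond. The path is the exo one, and the reacting atoms form a ring of six atoms at the transition state.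

How high should the barrier be? The forecaster reasoned that the ring would be a reluctant diene because reaction should cost it its ring stabilization. It expected the ester group on C3 to make the ring even less nucleophilic toward the carbonyl. The forecaster judged that an unactivated carbon-oxygen double bond would be a poor partner for a cycloaddition. The forecaster concluded that the barrier should stand above that of a typical carbon-based case.

And the two new bonds? The forecaster reasoned that the carbon-carbon bond would be the stronger interaction and should be the shorter of the two at the transition state. It expected the ester group to stabilize charge developing at C3. The forecaster assumed that the carbon-oxygen contact should stay longer because the oxygen lone pairs would commit only late.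

Where on the path should the transition state stand? The forecaster assumed the reaction would be only modestly exothermic at best, so it reasoned that the transition state should sit midway.

How high, then, is the climb? The setting, unless another is named: electronic energy with zero-point energy, ωB97X-D/def2-SVP//B3LYP-D3(BJ)/def2-SVP, the gas phase, with a barrier measured from the separated molecules. The calculation assigns the step a reaction energy of 3.9 kcal/mol at ωB97X-D/def2-SVP//B3LYP-D3(BJ)/def2-SVP in the gas phase, in electronic energy with zero-point energy, between the separate, relaxed molecules of the two sides. A first figure for the climb is a 19.5 kcal/mol barrier at B3LYP-D3(BJ)/def2-SVP in the gas phase, in electronic energy, above the separated molecules. With zero-point energy included, the computed value is a 22.3 kcal/mol barrier at ωB97X-D/def2-SVP//B3LYP-D3(BJ)/def2-SVP in the gas phase, in electronic energy with zero-point energy, above the separated molecules. The blind forecast of 30.0 kcal/mol for the barrier in electronic energy with zero-point energy above the separated molecules at ωB97X-D/def2-SVP//B3LYP-D3(BJ)/def2-SVP in the gas phase was 7.7 kcal/mol too high.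

What does the climb pay for? The electronic distortion energy of partner B at B3LYP-D3(BJ)/def2-SVP in the gas phase, 21.7 kcal/mol, is smaller than that of partner A, 30.9 kcal/mol. Set beside these two figures is an electronic interaction energy of -33.2 kcal/mol between the two distorted partners at the transition state at B3LYP-D3(BJ)/def2-SVP in the gas phase. Turning to the frontier orbitals, the gap from the HOMO of partner A to the LUMO of partner B at B3LYP-D3(BJ)/def2-SVP, 5.7 eV, is smaller than the gap from the HOMO of partner B to the LUMO of partner A at B3LYP-D3(BJ)/def2-SVP, 6.0 eV.

Now the carbon-carbon contact. The optimised transition state has C3-C8 measuring 1.91 Å at the transition state. The forecast of 2.10 Å for C3-C8 was 0.19 Å too long.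

At the oxygen end, the same structure has C4-O9 measuring 1.93 Å. The forecast of 2.30 Å for C4-O9 was 0.37 Å too long. The product end of the path has C3-C8 measuring 1.59 Å at the product end of the path and C4-O9 measuring 1.45 Å.

The remaining question is the look of the transition state. The bond orders are of Wiberg's kind, in the IAO basis and the charges are IAO charges, at B3LYP-D3(BJ)/def2-SVP. Among the bonds of the old skeleton, the saddle point has C5-C6 with a bond order of 1.66 at the transition state and C8-O9 with a bond order of 1.32. The path runs in one stage. C3-C8 stands at 62% of its change in bond order at the transition state, and C4-O9 stands at 46% of its change in bond order. On average the two forming bonds stand at 54% of their change in bond order. The blind forecast that the transition state would be central holds: this is a central transition state.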